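Start with what the drawing puts on the reacting atoms: `[CH:5]#[N+:9][CH2-:2].COc1cccc([C:3]#[CH:7])c1>>COc1cccc([C:3]2=[CH:7][CH2:2][N:9]=[CH:5]2)c1`. As drawn, from left to right, this step is a 1,3-dipolar cycloaddition of a nitrile ylide to an alkyne. The ylide has three atoms in a chain: C5 carries one hydrogen and a triple bond to N9, N9 carries the formal positive charge, and C2 is a methylene end with the formal negative charge. Beyond hydrogen, no group sits on any of these three atoms. The alkyne is terminal: C7 carries one hydrogen, and C3 carries a benzene ring with a methoxy group meta to that attachment. Two bonds form: C5-C3 forms from the nitrile carbon of the ylide to the aryl-bearing alkyne carbon, and C2-C7 forms from the methylene end to the terminal alkyne carbon. C3-C7 is a triple bond in the alkyne and a double bond in the product, and the triple bond at C5 appears there as a double bond to N9. The product is a neutral five-membered ring of C3, C7, C2, N9 and C5. The geometries are those optimised in the gas phase, and a solvent model enters by single-point energies on them; the level is B3LYP-D3(BJ)/def2-SVP throughout, and the kind of energy is electronic; each barrier stands above the separated molecules. For this step a barrier of 7.3 kcal/mol in the gas phase stands beside one of 8.9 kcal/mol in a conductor-like polarizable continuum model of acetonitrile: a change of +1.6 kcal/mol. Among the steps counted for the class, 305 in all, the shift of the barrier has +1.8 kcal/mol as its median and +1.1 kcal/mol to +2.6 kcal/mol as the span of eight in ten; this step is one of the counted; it lies within that span. Should a further step of the class come up, add 1.8 kcal/mol to the value in the gas phase, and the result estimates that step's barrier in the conductor-like model of acetonitrile; the margin that goes with the estimate is 0.8 kcal/mol, the span's greatest distance from the median; no error of a continuum model is in that margin, only the spread of the shift. Taking this step as the case, 7.3 kcal/mol plus 1.8 kcal/mol is 9.1 kcal/mol; computed in the conductor-like model of acetonitrile, the barrier is 8.9 kcal/mol, so that 0.2 kcal/mol lies between the two, inside the margin; without the 1.8 kcal/mol of the rule the gap is 1.6 kcal/mol.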